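As drawn in `COC(=O)[C:6]1=[C:1](c2cccc(F)c2)[CH2:7][C:2](=[O:5])[CH2:4]1>>COC(=O)[C:6]([C:1](c1cccc(F)c1)=[CH2:7])=[CH2:4].[C-:2]#[O+:5]`, a methyl ester group sits on C6 and a meta-fluorophenyl group on C1, the two ends of the ring double bond, while the methylene carbons C4 and C7 flank the carbonyl carbon C2, with C4 bonded to C6 and C7 bonded to C1. As drawn, from left to right, this step is a cheletropic loss of carbon monoxide from a cyclic ketone to a diene.

The reactant is a ketone with a five-membered carbocyclic ring that holds one carbon-carbon double bond. On the product side stand two separate molecules. One is an open-chain diene with four carbons in a row, C7, C1, C6 and C4, and with no ring other than its aryl ring; C7 and C4 are its two methylene ends. The other is carbon monoxide, made of C2 and O5 alone. Two bonds break, C7-C2 and C4-C2, and C2 goes from three partners in the ketone to O5 as its one partner. No new bond joins atoms that were apart in the reactant: every bond of the product side links atoms already bonded on the left. C7-C1 rises to a double bond. C6-C4 rises to a double bond, and it stands next to the carbonyl carbon of the ester group, while the C7-C1 double bond stands next to the aryl ring. C1-C6 drops to a single bond, the link between the two alkene units of the diene. C2-O5, drawn double in the ketone, is drawn triple in carbon monoxide, with a formal negative charge on C2 and a formal positive charge on O5.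

By reaction energy is meant the difference between the separate, relaxed molecules of the two sides; the comparison is of electronic energies in the gas phase; the two levels differ in how the energy is computed, not in the structures: the geometries are those of B3LYP-D3(BJ)/def2-SVP. For this step the calculation gives a reaction energy of 24.2 kcal/mol at M06-2X/def2-TZVP and of 24.9 kcal/mol at ωB97M-V/def2-TZVP; that is a shift of +0.7 kcal/mol. Over 454 counted steps of this class, the shift has a median of +1.8 kcal/mol, eight of ten from +1.0 kcal/mol to +2.6 kcal/mol; this step is among those counted and lies under that span. As to a further step of the class, add 1.8 kcal/mol to the value at M06-2X/def2-TZVP, and the result estimates that step's reaction energy at ωB97M-V/def2-TZVP, with a margin of 0.8 kcal/mol (how far that span reaches from its median); that margin is on the change of level alone. Worked on this step, 24.2 kcal/mol plus 1.8 kcal/mol makes 26.0 kcal/mol, where ωB97M-V/def2-TZVP gives 24.9 kcal/mol; the difference, 1.1 kcal/mol, is outside the margin.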